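Which bonds have to be made and broken in `C[C:8]([CH3:1])=[CH:5][CH-:10][N+:4]#[C:6]C1CCCC1>>C[C:8](=[CH2:1])/[CH:5]=[CH:10]\[N:4]=[CH:6]\C1CCCC1`? H1-C6 forms and H1-C1 breaks: the hydrogen H1 leaves carbon C1 and ends on carbon C6.

As drawn, from left to right, this step is a [1,6] shift of hydrogen from a methyl group, cis to the dipole on the far carbon of the vinyl group, to the nitrile carbon of a C-vinyl nitrile ylide, giving a 2-azatriene.

What does the reactant carry at the reacting atoms? C1 is a methyl carbon on C8, and C8 bears a second methyl group as well. C8 is double-bonded to C5, and C5 is joined to C10, which holds the formal negative charge. C10 is bonded to N4, which holds the formal positive charge and is triply bonded to C6. C6 carries the cyclopentyl ring and bears no hydrogen in the reactant.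

What is new in the product? The formal charges on C10 and N4 are gone. C1-C8 rises to a double bond, leaving a methylene end at C1. C8-C5 drops to a single bond. C5-C10 rises to a double bond, with C8 and N4 cis across it as drawn. C6 now bears the former H1 beside the cyclopentyl ring and is doubly bonded to N4.

Both barriers are electronic energies in the gas phase, counted from the reactant at its lowest located minimum, on geometries from B3LYP-D3(BJ)/def2-SVP. 12.7 kcal/mol at B3LYP-D3(BJ)/def2-SVP, 14.3 kcal/mol at B3LYP-D3(BJ)/def2-TZVP: this step's barrier moves by +1.6 kcal/mol between the two. In its class 166 steps are computed alike, median move +1.4 kcal/mol; the middle eight tenths reach from +1.1 kcal/mol to +1.7 kcal/mol: this step lies inside that span. On a next step computed alike the B3LYP-D3(BJ)/def2-SVP barrier and the class's median together estimate the barrier that B3LYP-D3(BJ)/def2-TZVP would give, allowance 0.3 kcal/mol: no fewer than eight of ten counted steps lay within the allowance. Left as it stands, this step's 12.7 kcal/mol at B3LYP-D3(BJ)/def2-SVP lies 1.6 kcal/mol from its barrier at B3LYP-D3(BJ)/def2-TZVP; once the median is added the distance is 0.2 kcal/mol (the sum: 14.1 kcal/mol): within the allowance. None of the 166 steps counted is this step.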